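Start with the groups, and read them off the reaction as drawn: `FC(F)(F)c1ccc(-[n:7]2[n:1][n:9][c:3](C(F)(F)F)[n:6]2)cc1>>FC(F)(F)c1ccc([N-:7][N+:6]#[C:3]C(F)(F)F)cc1.[N:1]#[N:9]`. What sits on the atoms that react? You find a trifluoromethyl group on C3, the one carbon of the ring. You find an aryl group on N7, a benzene ring with a second trifluoromethyl group at its para position. N6 stands between N7 and C3 and bears no group of its own. N1 and N9 bear none either: N1 is bonded to N7, and N9 is bonded to C3. Each substituted ring atom therefore has N6 on one side and a bare nitrogen of the N1, N9 pair on the other.

What is the reactant, then? You are looking at a tetrazole, a five-membered ring of four nitrogens and one carbon, with one substituent on a nitrogen and one on the carbon.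

As drawn, from left to right, this step is a loss of dinitrogen from a 2,5-disubstituted tetrazole to a nitrile imine.

Which bonds have to go? Two bonds break, C3-N9 and N7-N1, and you will find no bond marked as new. Cut those two in your mind and the ring opens at two places. N1 and N9 leave as one unit, `N#N`, and they are drawn with a triple bond between them. What remains? An open chain, `FC(F)(F)c1ccc([N-:7][N+:6]#[C:3]C(F)(F)F)cc1`. Walk along it: the aryl group on N7, then N6, then C3, then the trifluoromethyl group. The ring of the reactant is gone from this product. N7 now bears a formal negative charge and N6 a formal positive charge, and you see N6 and C3 drawn with a triple bond between them.

So two further bonds belong to your account, C3-N6 and N1-N9. Each is a ring bond on the left of the arrow and is drawn as a triple bond on the right. Where do the groups end up? The trifluoromethyl group stays on C3, and the aryl group stays on N7. The benzene ring and both trifluoromethyl groups stand unchanged on the two sides of the arrow.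

Counted from the minimum at the reactant end of the path, the energies are electronic, at B3LYP-D3(BJ)/def2-SVP in the gas phase; how far a bond has come is measured by the share made of its change in Wiberg bond order from end to end of the path. 39.1 kcal/mol up to the saddle point, +18.4 kcal/mol from end to end of the path. At the saddle point C3-N9 measures 1.77 Å (bond order 0.53) and N7-N1 measures 2.34 Å (bond order 0.23). There the two breaking bonds have come 71% of their way on the mean; in its class, 215 steps computed alike, the median is 68% and eight of ten lie between 67% and 70%: this step lies at the upper edge of that span, within a point of its end. These steps split at their median reaction energy, +18.9 kcal/mol: the less uphill half has its saddle points at a median of 68%, the other half at 68%: within a point of each other: in this class the two halves do not part; this step is of the less uphill half. Three classes computed alike, in the order of their median reaction energies, each with that median and with the median of how far the bonds have come at its saddle points: a 1,3-dipolar cycloaddition of a nitrile oxide to an alkene, 1,474 steps: -34.6 kcal/mol, 26%; a cycloreversion of a primary ozonide to a carbonyl oxide and a carbonyl compound, 32 steps: -10.1 kcal/mol, 54%; this step's class, 215 steps: +18.9 kcal/mol, 68%. On a next step of this step's class allow for 2 points to either side of the class's median: eight of ten or more of its steps lie within that. At the more reliable ωB97M-V/def2-TZVP the median reaction energy for the 1,3-dipolar cycloaddition of a nitrile oxide to an alkene would be about -45 kcal/mol in place of -34.6 kcal/mol.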